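The groups at the reacting atoms can be read straight from the reaction as drawn, `C/[CH:4]=[C:6](\C)N.[H]/[N:3]=[CH:1]\N>>C[C@H:4]1[C@@H:1](N)[NH:3][C@:6]1(C)N`. Sorted by what happens to the bonds, this step stands with steps that start from two molecules, from a public data set, recomputed at one level, in which likewise a carbon-carbon bond forms, a carbon-nitrogen bond forms, a carbon-carbon double bond becomes a single bond and a carbon-nitrogen double bond becomes a single bond. Membership goes by the changing bonds and by which of them share an atom, not by what else the molecules bear; the largest member has 10 non-hydrogen atoms.

One molecule is an enamine, built on the double bond C6-C4. C4 carries a methyl group and one hydrogen, and C6 carries a methyl group and an amino group. The other molecule is formamidine, in which a single carbon, C1, stands between two nitrogens. N3 is doubly bonded to C1 and carries one hydrogen, while the second nitrogen is an amino group, singly bonded to C1, which also carries one hydrogen. Neither molecule contains a ring, and neither bears a formal charge.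

Two bonds form between the molecules: C4-C1 links the enamine to the carbon of formamidine, and C6-N3 links the amino-bearing carbon of the enamine to the doubly bonded nitrogen. C6-C4 drops to a single bond, and C1-N3 drops to a single bond. At the saddle point C4, C1, N3 and C6 form a ring of four atoms.

The product is an azetidine, a saturated four-membered ring of three carbons and one nitrogen. C1 and C6 flank N3 and each now bears an amino group; C6 also bears a methyl group, C1 a hydrogen, C4 a methyl group and a hydrogen, and N3 a hydrogen.

In this class two molecules meet at the saddle point; level, geometries and harmonic frequencies: B3LYP-D3(BJ)/def2-SVP; ideal gases, 298.15 K, 1 atm each; barriers count from the separated molecules. To reach a free energy of activation the electronic barrier is corrected for zero-point energy, for thermal enthalpy and, through minus the temperature times its change, for entropy. +13.7 kcal/mol: that is the correction of this step, whose barrier is 47.1 kcal/mol in electronic energy and 60.8 kcal/mol in free energy. Two molecules become one unit at the saddle point, so free motion turns into vibration: the entropy term alone comes to +13.9 kcal/mol. In the 82 steps counted for this class the median correction is +13.4 kcal/mol, four in five from +12.1 kcal/mol to +14.4 kcal/mol; this step's correction lies inside that range. The rule to carry over: electronic barrier plus 13.4 kcal/mol gives the barrier in free energy, within 1.3 kcal/mol for at least four in five counted steps. This step's own sum, 60.5 kcal/mol, misses the computed 60.8 kcal/mol by 0.3 kcal/mol: inside the margin.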